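Nothing here is taken on trust, not even a name, and the drawings come ahead of everything else. `N[CH:6]1CC(C=O)[NH:11][CH2:10]1` opens the first reaction and `O=[CH:5][CH2:3]/[CH:4]=[CH:8]/O` opens the second reaction.

Read the first structure atom by atom. Its ring has five members: C6, a methylene carbon, a carbon bearing a formyl group, N11 and C10, and C10 is bonded back to C6. That makes four carbons and one nitrogen in the ring. N11 carries one hydrogen and two ring bonds. C6 carries one hydrogen and an amino group outside the ring. C10 carries two hydrogens, and one of them is named H10. The formyl group stands on the other ring neighbour of N11, and neither its carbon nor its oxygen has a label. The amino group has none either. Two nitrogens, then, of two kinds, one inside the ring and one attached to it, and one carbonyl group.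

The second structure has no ring at all. Check the chain from the aldehyde end: C5 is the formyl carbon, with its oxygen and one hydrogen; C3 is a methylene carbon bonded to C5 and to C4; C4 and C8 share a carbon-carbon double bond, one hydrogen on each; C8 also bears a hydroxyl group. Four carbons in a row, and every one of them has a label; the two oxygens have none. There is no nitrogen here.

`[H]/[C-:10]=[NH+:11]/C(C=O)C[CH2:6]N` closes the first reaction and `O=[CH:5][C@@H:4]1[C@@H:8](O)[CH2:3]1` closes the second reaction.

Now the bookkeeping for the ring, bond by bond. C6-C10 breaks, and the five-membered ring is gone: a chain now runs from C10 through N11, the carbon with the formyl group and the methylene carbon to C6. C10-H10 breaks and C6-H10 forms. H10 has gone from one end of the new chain to the other. C6 now carries two hydrogens and the amino group. C10-N11 rises to a double bond. Look closely at how that double bond is drawn: C10 has one hydrogen and a formal minus charge, N11 has its hydrogen and a formal plus charge. Those two charges were absent from the ring, and they are what the end structure has that the start did not. The formyl group and the amino group come through unchanged. That is two bonds broken, one formed and one changing its order, and at the saddle point the calculation has three of the four named atoms in a ring, with a changing bond outside it.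

The chain needs the same scrutiny. C3-C5 breaks, and the formyl group no longer stands on C3. C5-C4 forms, and the group now stands on C4. C3-C8 forms, and a three-membered ring closes through C3, C4 and C8, with C3 and C4 bonded from start to end. C8-C4 drops to a single bond. New at the end: a ring, and two drawn stereocentres, C4 with the formyl group and C8 with the hydroxyl group. C3 is left as a methylene carbon in the ring. The double bond between carbons is gone; the carbon-oxygen double bond of the formyl group stays. Every hydrogen stays on the carbon or oxygen that carried it, and the end structure bears no formal charge. Two bonds form, one breaks and one changes its order, and at the saddle point the reacting atoms form a ring of four.

Set the drawings next to each other and check what is common. Each molecule bears a formyl group; in the ring it stands outside the change, in the chain it moves from one carbon to another. Each reaction keeps all its atoms, so start and end are isomers. The ring molecule has eight heavy atoms and the chain six. The ring molecule carries two nitrogens and one oxygen; the chain carries two oxygens and no nitrogen. One reaction loses a ring and the other gains one. The first reaction moves a hydrogen between two carbons; the second moves a formyl group between two carbons. Formal charges appear at the end of the ring opening alone.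

Held against each other, in the first reaction a hydrogen is among the atoms whose bonds form or break, in the second reaction none is; both start from one molecule and end as one; the two are paired because their electronic barriers lie within 5.0 kcal/mol, their heavy atoms within three, they share no molecule and are not of one class.

The level is ωB97M-V/def2-TZVP on geometries from B3LYP-D3(BJ)/def2-SVP in the gas phase throughout; each barrier is counted from the minimum at the reactant end of the path. Zero-point and thermal terms come from a frequency calculation at B3LYP-D3(BJ)/def2-SVP, at 298.15 K.

The barrier of the first reaction, kind by kind, in kcal/mol: 76.4 (electronic energy), 71.5 (with zero-point energy), 71.7 (enthalpy), 71.5 (free energy, harmonic, 1 atm), 71.4 (free energy, low modes after Grimme, 1 M).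

The barrier of the second reaction, kind by kind, in kcal/mol: 77.4 (electronic energy), 75.6 (with zero-point energy), 75.1 (enthalpy), 76.6 (free energy, harmonic, 1 atm), 76.2 (free energy, low modes after Grimme, 1 M).

Moving the standard state from 1 atm to 1 M leaves both free-energy barriers as they are: in each reaction one species goes in and one saddle point comes out. Apart from the standard state, the last step moves the first reaction's barrier by about -0.1 and the second's by about -0.3 kcal/mol: the low modes' treatment after Grimme.

In electronic energy the two barriers lie within 1.0 kcal/mol of each other; in free energy (low modes after Grimme, 1 M) the second reaction's is the higher by 4.8 kcal/mol. Zero-point energy changes the first reaction's barrier less the second's by -3.1, the step to enthalpy by +0.7, the step to free energy by -1.7 and the last step by +0.3 kcal/mol: -3.8 kcal/mol in all, from -1.0 kcal/mol in electronic energy to -4.8 kcal/mol in free energy (low modes after Grimme, 1 M); a plus raises the first reaction's barrier against the second's. The largest of the four parts is that of zero-point energy; among pairs of this kind (a hydrogen at the changing bonds in one reaction alone; both from one molecule to one) drawn as this one is, computed alike, in which one step leads at all, it is that step in 74 of every 100; the parts of zero-point energy and of the step to enthalpy have opposite signs. With zero-point energy the first reaction's barrier changes by -4.9 and the second reaction's by -1.8 kcal/mol: the lower step, by 3.1 kcal/mol, is the first reaction's.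

C10-H10 is one of the two bonds to hydrogen on the ring carbon between N11 and C6. In the calculation, above 2,500 cm-1 the first reaction has ten modes in the reactant and nine at the saddle point, the second six and six; in both the first count equals the number of bonds to hydrogen atoms; C10-H10, the one bond to hydrogen that breaks in the first reaction, stands beside one such mode that is missing at its saddle point; the second reaction has no bond to hydrogen that breaks and keeps every such mode.

With the stretches of bonds to hydrogen set apart from everything else, of the two zero-point steps the modes above 2,500 cm-1 give -4.2 in the first reaction and +0.4 kcal/mol in the second, 4.6 kcal/mol apart, the lower in the first reaction; all other modes together give -0.7 in the first and -2.2 kcal/mol in the second.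

For our pair, the opening ring beside the closing one, the zero-point step is the lower where a hydrogen is among the atoms whose bonds form or break, as in 79 of 100 pairs of this kind; here every pair of the kind is counted, whichever step leads, and only the two zero-point steps are compared. In the first reaction one stretch of a bond to hydrogen, a mode above 2,500 cm-1, is there in the reactant and not at the saddle point: that of the bond that breaks; its zero-point energy comes off the barrier; the modes above 2,500 cm-1 put 4.6 kcal/mol between the two zero-point steps, and all other modes together take back 1.5 kcal/mol of it.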